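The drawn structures come first, and the reaction as drawn is `O=C1[C@H](OC)C[C@]2(C[CH:8]=[CH2:4])C(O[C@@H](c3cc(OC)c(OC)c(c3)OC)[C@H]2C)=C1.c1(F)ccc([C:3]#[N+:2][O-:9])cc1>>[N:2]1=[C:3](c2ccc(cc2)F)[CH2:4][C@H:8](C[C@@]23C(=CC(=O)[C@H](OC)C3)O[C@@H](c3cc(c(OC)c(OC)c3)OC)[C@H]2C)[O:9]1`. The drawing shows a cycloaddition of a nitrile oxide to a terminal alkene.

The substrate is a fused bicycle. A six-membered ring carrying a ketone and a methoxy group shares a bond with a five-membered ring that contains one oxygen and bears a methyl group and a trimethoxyphenyl group. A quaternary carbon at the ring fusion carries the side chain, a methylene group joined to C8, which is double-bonded to the terminal carbon C4. In the fluorophenyl nitrile oxide, C3 bears the para-fluorophenyl ring and is triply bonded to N2, which carries O9. Two bonds form: C4-C3 and C8-O9. C4-C8 drops to a single bond, and C3-N2 drops to a double bond. The product carries a new five-membered ring on the side chain.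

The case can be read first as a forecast. The forecaster saw the structures, the bonds that change, the method and what was asked, and no number. The forecaster reasoned that a methylene group insulated the alkene from the enone, so that the side chain would act only as a weak alkyl donor. It judged nitrile oxides to be high-energy dipoles and expected long forming bonds at the saddle point. The forecaster expected C4-C3 to be the shorter of the two. It reasoned that C8-O9 would be longer because the oxygen end would bond later and the dipole would have to bend at C3 and N2. The forecaster assumed that distortion of the dipole would be the main cost. It reasoned that dispersion contacts between the fluorophenyl ring and the trimethoxyphenyl or bicyclic framework should lower the intrinsic barrier of such additions somewhat.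

The geometries and energies are those of OrbMol v2 (a neural network potential). The potential imitates ωB97M-V/def2-TZVPD. A small network trained on like steps at the potential's target DFT level corrected both geometries and energies. Throughout, the scale is gas-phase electronic energy, from the isolated molecules.

The addition faces an 11.8 kcal/mol barrier. The blind forecast of 10.0 kcal/mol for the barrier turned out 1.8 kcal/mol too low. The step as a whole carries a -51.5 kcal/mol reaction energy, between the separate, relaxed molecules of the two sides. One starting conformer stands behind the barrier.

The remaining figures concern geometry and bonding, and GFN2-xTB provided the Wiberg bond orders and the charges. They describe one picture at the saddle point and say nothing on which bond changes first. Among the bonds present in the reactants, the calculation yields a C4-C8 bond order of 1.69 at the saddle, a C3-N2 bond order of 2.06 and an N2-O9 bond order of 1.39. For reference, the two new bonds appear as C4-C3 at 1.50 Å at the path's end and C8-O9 at 1.45 Å at the path's product end.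

The forming bond between the two carbons shows a C4-C3 bond order of 0.26 at the saddle point, and the optimised structure shows C4-C3 measuring 2.19 Å in the transition structure. The guess of 2.24 Å for C4-C3 lay 0.05 Å too long. For the bond to oxygen, the corresponding figures are a C8-O9 bond order of 0.18 and C8-O9 at 2.29 Å at the saddle point. The forecast of 2.45 Å for C8-O9 came out 0.16 Å too long.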